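What could a forecaster see here, and what stayed hidden? The drawing shows two molecules. Partner A is `C/[N:4]=[N+:6](/C)[O-:7]`, which bears N4, N6 and O7, and partner B is `[CH2:9]=[CH:5]C`, which bears C5 and C9. In partner A the chain runs N4, N6, O7, with a formal positive charge on N6 and a formal negative charge on O7. N4 and N6 each carry a methyl group. In partner B, C5 carries a methyl group and C9 is the methylene end. Two bonds must form, N4-C5 and O7-C9, and the product holds a ring of five atoms: N4, N6, O7, C9 and C5. That much can be read off. Nobody can read from the drawing how high the path climbs, or how long those two bonds are at the saddle point.

So the forecaster had to argue from the structures alone. The forecaster reasoned that the nitrogen-nitrogen double bond would be strong and that the charge on oxygen would be well stabilised by its cationic neighbour. It expected partner B to bring only a weakly donating methyl group. The forecaster concluded that both facts should push the barrier up. The two new bonds were expected to differ in length. The forecaster reasoned that O7 would be the more nucleophilic end and would reach for the unsubstituted carbon C9, so that O7-C9 should be the shorter of the pair. N4-C5 was expected to stay longer, on the carbon bearing the methyl group. The forecaster judged that the transition state would sit roughly midway along the path.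

What has to be known first is the kind of path. Is there any intermediate to reckon with? The path runs in one stage. Then the geometry: where do the two new bonds stand at the saddle point? Take the oxygen end. The optimised structure has O7-C9 measuring 1.97 Å at the transition state, set beside O7-C9 measuring 1.42 Å at the product end of the path. The blind forecast of 2.05 Å for O7-C9 at the transition state was 0.08 Å too long, which counts as a hit. At the nitrogen end the calculation has N4-C5 measuring 2.09 Å, set beside N4-C5 measuring 1.48 Å at the product end of the path. The blind forecast of 2.30 Å for N4-C5 at the transition state was 0.21 Å too long.

A distance alone leaves a question open: how much bond exists there? By bond order is meant the Wiberg bond order in the IAO basis, by charge the IAO charge, at B3LYP-D3(BJ)/def2-SVP. The bond order of N4-C5 at the transition state, 0.45, and that of O7-C9, 0.46, are about the same. The three bonds already drawn in the partners stand at a bond order of 1.29 for N4-N6 at the transition state, a bond order of 1.42 for C5-C9 and a bond order of 1.20 for N6-O7. How far along is each new bond, then? N4-C5 stands at 46% of its change in bond order, and O7-C9 stands at 47% of its change in bond order. Along the path O7-C9 and N4-C5 change together. On average the two forming bonds stand at 46% of their change in bond order at the transition state. The blind forecast that the transition state would be central holds: this is a central transition state.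

Does charge pass between the partners on the way there? Partner A has taken up 0.09 e of charge at the transition state, and partner B has given up 0.09 e of charge at the transition state.

Now the energy, and a sceptic first asks what any figure is counted from. Barriers are counted from the complex of the two partners; unless something else is named they are given in enthalpy, in the gas phase, at ωB97M-V/def2-TZVP//B3LYP-D3(BJ)/def2-SVP. Across the whole path the calculation gives a -10.3 kcal/mol reaction energy in enthalpy between the minima at the two ends of the path at ωB97M-V/def2-TZVP//B3LYP-D3(BJ)/def2-SVP in the gas phase. What does it cost to bring the partners into shape for the saddle point? The electronic distortion energy of partner A at B3LYP-D3(BJ)/def2-SVP in the gas phase, 29.4 kcal/mol, is larger than that of partner B, 13.6 kcal/mol. Against that bill stands an electronic interaction energy of -17.7 kcal/mol between the two distorted partners at the transition state at B3LYP-D3(BJ)/def2-SVP in the gas phase. The 29.4 kcal/mol of electronic energy to distort partner A, the 13.6 kcal/mol of electronic energy to distort partner B and the electronic interaction energy of -17.7 kcal/mol between them add up to the barrier of 25.3 kcal/mol in electronic energy above the separated molecules at B3LYP-D3(BJ)/def2-SVP in the gas phase. The figure that closes the account is a barrier of 33.6 kcal/mol in enthalpy above the complex of the two partners at ωB97M-V/def2-TZVP//B3LYP-D3(BJ)/def2-SVP in the gas phase. The blind forecast of 24.0 kcal/mol for the barrier in enthalpy above the complex of the two partners at ωB97M-V/def2-TZVP//B3LYP-D3(BJ)/def2-SVP in the gas phase was 9.6 kcal/mol too low.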